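Question: for the rearrangement `[H]/N=[C:2]1\O[C:1](C)=[CH:6]\[C:9]1=[N:7]\[H]>>[H]/N=[C:2]1\O[C:1]1(C)[CH:6]=[C:9]=[NH:7]`, how high is the barrier, and what does each level of theory applied to it give?

Answer. The bond that has to be made is C2-C1; the bond that has to be broken is C2-C9. In the reactant `[H]/[N:7]=[C:9]1/[CH:6]=[C:1](C)O/[C:2]1=N\[H]`, a five-membered ring holds the oxygen, C1, C6, C9 and C2. C1 carries a methyl group and is drawn with a double bond to C6. C2 and C9 each carry an imine nitrogen outside the ring, and the one on C9 is N7. In the product `[H]/N=[C:2]1\O[C:1]1(C)[CH:6]=[C:9]=[NH:7]`, C2, C1 and the oxygen make up a three-membered ring, and C1 keeps its methyl group. The drawn structures show two further changes. C1-C6 drops to a single bond. C9-C6 rises to a double bond, so C9 now stands in the middle of a chain of two double bonds that ends at N7. At the saddle point, four of the five labelled atoms form a ring, and one of the changing bonds lies outside that ring.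

The saddle point and the minima on both sides of it were optimised at B3LYP-D3(BJ)/def2-SVP, and every other level is a single point on those geometries. Two things are open. How high is the barrier at each of the levels? By how much does each of them differ from the geometry's own level?

As a convention, energies are given in electronic energy at B3LYP-D3(BJ)/def2-SVP in the gas phase, unless something else is named, and a barrier is counted from the minimum at the reactant end of the path.

Barriers come next: on the geometries optimised at B3LYP-D3(BJ)/def2-SVP, the saddle point's and those of the minima on both sides, the barrier in electronic energy above the minimum at the reactant end of the path in the gas phase comes to 93.7 kcal/mol at B3LYP-D3(BJ)/def2-SVP, 93.6 kcal/mol at B3LYP/def2-SVP, 92.1 kcal/mol at M06-2X/def2-TZVP and 93.0 kcal/mol at ωB97M-V/def2-TZVP.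

The reaction energies form a set of their own. For the geometry's own level the calculation finds a reaction energy in electronic energy between the minima at the two ends of the path at B3LYP-D3(BJ)/def2-SVP in the gas phase that comes to 46.5 kcal/mol. The single point that comes next in the series yields a reaction energy in electronic energy between the minima at the two ends of the path at B3LYP/def2-SVP//B3LYP-D3(BJ)/def2-SVP in the gas phase that comes to 45.9 kcal/mol. The third entry is a reaction energy in electronic energy between the minima at the two ends of the path at M06-2X/def2-TZVP//B3LYP-D3(BJ)/def2-SVP in the gas phase that comes to 43.4 kcal/mol. The fourth is a reaction energy in electronic energy between the minima at the two ends of the path at ωB97M-V/def2-TZVP//B3LYP-D3(BJ)/def2-SVP in the gas phase that comes to 44.0 kcal/mol.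

Now the shifts of the barrier against the geometry's own level, in the same order. Going from B3LYP-D3(BJ)/def2-SVP to B3LYP/def2-SVP//B3LYP-D3(BJ)/def2-SVP, in electronic energy in the gas phase, moves the barrier, counted from the minimum at the reactant end of the path, by 0.1 kcal/mol, which counts as about the same. Going from B3LYP-D3(BJ)/def2-SVP to M06-2X/def2-TZVP//B3LYP-D3(BJ)/def2-SVP, in electronic energy in the gas phase, lowers the barrier, counted from the minimum at the reactant end of the path, by 1.6 kcal/mol. Going from B3LYP-D3(BJ)/def2-SVP to ωB97M-V/def2-TZVP//B3LYP-D3(BJ)/def2-SVP, in electronic energy in the gas phase, moves the barrier, counted from the minimum at the reactant end of the path, by 0.7 kcal/mol, which counts as about the same.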